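`c1cncc([C:9](c2cccnc2)=[O+:3][O-:5])c1.[OH2:8]`

Two pyridine rings sit on C9, and C9 carries a double bond to O3. O3 has a formal positive charge and holds the terminal O5, which has a formal negative charge. The partner is a water molecule, whose O8 bears H8 and one further hydrogen. The reaction as drawn is `c1cncc([C:9](c2cccnc2)=[O+:3][O-:5])c1.[OH2:8]>>c1cncc([C:9](c2cccnc2)([O:3][OH:5])[OH:8])c1`.

The step drawn here, read from left to right, is a gas-phase addition of the O-H bond of a single water or alcohol molecule across a carbonyl oxide.

The two sides of the drawing say which bonds change. C9-O8 forms, O5-H8 forms and O8-H8 breaks, and C9-O3 drops to a single bond. Water is split across the chain of C9, O3 and O5: O8 goes to the carbon end, H8 goes to the terminal oxygen, and the further hydrogen stays on O8. C9 has three bonded neighbours on the left of the arrow and four on the right. The formal charges on O3 and O5 are absent from the product, where C9 bears a hydroxyl group and a hydroperoxy group beside its two rings. The rings themselves show no drawn change.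

The drawing leaves three matters open: the place of the transition state, the height of the barrier, and the way the bonds change relative to one another.

What follows is electronic energy at B3LYP-D3(BJ)/def2-SVP in the gas phase wherever nothing else is named, with each barrier counted from the complex of the two partners. Bond orders are Wiberg bond orders in the IAO basis.

Where does the transition state lie? The transition state lies at 38% of the stretch of the path in which the bonds change. The atoms to look at there are C9, O8, O5 and H8. 38% into the stretch of the path in which the bonds change, the electronic energy at B3LYP-D3(BJ)/def2-SVP in the gas phase stands at 8.4 kcal/mol above the complex of the two partners; C9-O8 is 2.04 Å long (bond order 0.33), O5-H8 is 1.35 Å long (0.35), O8-H8 is 1.13 Å long (0.54).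

How high is the climb? The path has a barrier of 8.4 kcal/mol in electronic energy above the complex of the two partners at B3LYP-D3(BJ)/def2-SVP in the gas phase. Beside it stands a barrier of 8.5 kcal/mol in electronic energy above the complex of the two partners at ωB97M-V/def2-TZVP//B3LYP-D3(BJ)/def2-SVP in the gas phase.

How far have the bond changes come at this saddle point? Judged by how far the bond changes have come at the transition state, 34% on average (under 40% early, over 60% late), the transition state is early; the per cent of the stretch says where it lies on the way, which is another measure. C9-O8, O5-H8 and O8-H8 are about equally far along at the transition state.

Do O5-H8 and O8-H8 change together or one after the other? Along the path O5-H8 and O8-H8 change together. O5-H8 reaches half of its change at 42% of the stretch of the path in which the bonds change, and O8-H8 reaches half of its change at 43% of that stretch.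

The path has a single stage. The atoms to look at next are C9, O8 and H8, at the far part of the stretch. 99% into the stretch of the path in which the bonds change, the electronic energy at B3LYP-D3(BJ)/def2-SVP in the gas phase stands at 23.5 kcal/mol below the complex of the two partners; C9-O8 is 1.45 Å long (bond order 0.92), O5-H8 is 0.98 Å long (0.79), O8-H8 is 1.83 Å long (0.07). The point at 99% of that stretch is not the path's end: its energy stands 4.0 kcal/mol above the minimum at the product end of the path. The calculation gives a -27.5 kcal/mol reaction energy in electronic energy between the minima at the two ends of the path at B3LYP-D3(BJ)/def2-SVP in the gas phase.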